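The question: through which bond changes does the azide group in `C[Si](C)(C)C/[CH:8]=[CH:2]\[CH2:4][N:7]=[N+:3]=[N-:5]>>C[Si](C)(C)C[C@@H:8]([CH:2]=[CH2:4])[N:5]=[N+:3]=[N-:7]` pass from C4 to C8, and how high is the barrier?

At the reactant end of the path, `C[Si](C)(C)C/[CH:8]=[CH:2]\[CH2:4][N:7]=[N+:3]=[N-:5]` is an open chain. A trimethylsilyl group stands on a methylene carbon, and that carbon is joined to C8. C8 is doubly bonded to C2, C2 is singly bonded to C4, and C4 is a methylene carbon that carries the azide through N7. The azide chain runs N7, N3, N5, with a formal positive charge on N3 and a formal negative charge on N5. In `[CH2:4]=[CH:2][C@H:8](C[Si](C)(C)C)[N:5]=[N+:3]=[N-:7]` the same three nitrogens are attached the other way round: N5 is bonded to C8, and N7 is the terminal atom with the formal negative charge. C8 now bears a hydrogen, the trimethylsilylmethyl group, the azide and a vinyl group, whose double bond lies between C2 and C4. Read off the drawing, N5-C8 forms and N7-C4 breaks, C4-C2 rises to a double bond, and C2-C8 drops to a single bond.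

As drawn, from left to right, this step is a [3,3]-sigmatropic shift of an allylic azide (Winstein rearrangement).

Throughout, energies are given in electronic energy at B3LYP-D3(BJ)/def2-SVP in the gas phase, unless something else is named, and a barrier is counted from the minimum at the reactant end of the path. In what comes, by bond order is meant the Wiberg bond order in the IAO basis.

The two bonds to watch are N7-C4 and N5-C8: at 24% of the stretch of the path in which the bonds change the electronic energy at B3LYP-D3(BJ)/def2-SVP in the gas phase is 18.7 kcal/mol above the minimum at the reactant end of the path, with N5-C8 at 2.43 Å (bond order 0.12), N7-C4 at 1.83 Å (0.64).

Where does the transition state lie? The transition state lies at 49% of the stretch of the path in which the bonds change. The height of that saddle point comes out in the calculation as a 23.8 kcal/mol barrier in electronic energy above the minimum at the reactant end of the path at B3LYP-D3(BJ)/def2-SVP in the gas phase. Beside it stands a 26.4 kcal/mol barrier in electronic energy above the minimum at the reactant end of the path at ωB97M-V/def2-TZVP//B3LYP-D3(BJ)/def2-SVP in the gas phase.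

Is this transition state early, central or late? Early or late is judged here by the bond orders: on average the two forming and breaking bonds have come 50% of their way at the transition state (early under 40%, late over 60%), which makes it central; the place on the way, in per cent of the stretch, is a second measure. Which of the two bonds has come further there? N7-C4 is further along than N5-C8 at the transition state.

Do N7-C4 and N5-C8 change together or one after the other? Along the path N7-C4 changes before N5-C8. N7-C4 reaches half of its change at 37% of the stretch of the path in which the bonds change, and N5-C8 reaches half of its change at 63% of that stretch. The path runs in one stage.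

Then look once more at N5-C8 and N7-C4: at 74% of the stretch of the path in which the bonds change the electronic energy at B3LYP-D3(BJ)/def2-SVP in the gas phase is 19.2 kcal/mol above the minimum at the reactant end of the path, with N5-C8 at 1.86 Å (bond order 0.59), N7-C4 at 2.46 Å (0.13).

From the point at 74% of that stretch the energy has 16.5 kcal/mol yet to fall to the minimum at the product end of the path. The step as a whole comes with a 2.7 kcal/mol reaction energy in electronic energy between the minima at the two ends of the path at B3LYP-D3(BJ)/def2-SVP in the gas phase.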